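Start with what hangs on the reacting atoms in `O=[N+]([O-])c1cccc(/[CH:8]=[CH:9]/[CH2:1][N:2]=[N+:3]=[N-:4])c1>>O=[N+]([O-])c1cccc([C@H:8]([N:4]=[N+:3]=[N-:2])[CH:9]=[CH2:1])c1`. As drawn, from left to right, this step is a [3,3]-sigmatropic shift of an allylic azide (Winstein rearrangement). On the left, C1 is a methylene carbon: it carries two hydrogens, a bond to C9, and the azide group through N2. C9 and C8 each carry one hydrogen and are joined by a double bond, drawn trans. C8 is attached directly to a benzene ring, and that ring has a nitro group in the meta position relative to C8. The azide group is a chain of three nitrogens: N2 is bonded to carbon, N3 in the middle has a formal positive charge, and N4 at the free end has a formal negative charge. The six atoms N4, N3, N2, C1, C9 and C8 form one open chain, and N4 and C8 are its two ends. The benzene ring and the nitro group lie outside that chain, and none of their bonds changes. In this step N4-C8 forms and N2-C1 breaks. C1-C9 rises to a double bond, and C9-C8 drops to a single bond. The two nitrogen-nitrogen bonds are drawn double on both sides of the arrow. The product has a terminal double bond with C1 as its methylene end, and C8 now bears the benzene ring, one hydrogen, C9 and N4. N2 is the free end of the azide group and has the formal negative charge. With four different groups, C8 is a stereocentre, and the product is drawn as one of its two mirror forms. Both barriers are electronic energies in the gas phase, counted from the reactant at its lowest located minimum, on geometries from B3LYP-D3(BJ)/def2-SVP. This step's barrier is 25.8 kcal/mol at B3LYP-D3(BJ)/def2-SVP and 28.0 kcal/mol at ωB97M-V/def2-TZVP: it moves by +2.2 kcal/mol. Of its class 46 steps are computed alike: for them that move has a median of +2.6 kcal/mol, and eight of ten lie between +2.3 kcal/mol and +3.3 kcal/mol: this step lies under the lower end of that span. For a next step of this class computed alike: add the class's median to the barrier at B3LYP-D3(BJ)/def2-SVP and allow for 0.7 kcal/mol: in eight of ten or more of these steps the sum lay that near the barrier at ωB97M-V/def2-TZVP. On this step itself 25.8 kcal/mol with the median added gives 28.4 kcal/mol, 0.4 kcal/mol from the 28.0 kcal/mol at ωB97M-V/def2-TZVP: within that allowance; the allowance is the longer of the span's two sides, so a step beyond the span's nearer end can still lie within the allowance; without the median added the miss is 2.2 kcal/mol; this step is one of the 46 steps counted.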